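A cyano group sits on each of the two nitrogens flanking the central carbon of `N#CN=C=NC#N`. In the acid `[O:1]=[CH:3][OH:8]`, the carbon C3 bears a hydrogen, a carbonyl oxygen and a hydroxyl group. The reaction as drawn is `N#CN=[C:9]=[N:5]C#N.[O:1]=[CH:3][OH:8]>>N#C/N=[C:9](/[NH:5]C#N)[O:1][CH:3]=[O:8]`. The step drawn here, read from left to right, is an addition of a carboxylic acid to a carbodiimide over a ring of six, giving the O-acylisourea. Partner A is `N#CN=[C:9]=[N:5]C#N`, which bears N5 and C9, and partner B is `[O:1]=[CH:3][OH:8]`, which bears O1, C3, H8 and O8.

Which bonds have to change? H8 leaves the hydroxyl oxygen O8 for N5, and the carbonyl oxygen O1 attaches to the central carbon C9. So N5-H8 and C9-O1 form, and O8-H8 breaks. On the drawing, N5-C9 drops to a single bond, O1-C3 drops to a single bond, and C3-O8 rises to a double bond. In the product, N5 still bears its cyano group, and the other cyano group sits on the nitrogen that stays doubly bonded to C9.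

Does the transfer of the hydrogen run as a separate event from the attack at carbon? Charges are IAO charges and bond orders are Wiberg bond orders in the IAO basis, at B3LYP-D3(BJ)/def2-SVP. In the calculation, along the path the bonds change in one stage, and along the path N5-H8 and O8-H8 change together.

How long are the three bonds at the saddle point? The optimised structure has lengths of 1.64 Å for N5-H8 and 1.86 Å for C9-O1 and 1.02 Å for O8-H8 at the transition state.

How far has each of them come? C9-O1 has made 38% of its change in bond order, N5-H8 has made 19% of its change in bond order, and O8-H8 has made 20% of its change in bond order. Of the two new bonds, the bond order of N5-H8 at the transition state, 0.17, is smaller than that of C9-O1, 0.39.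

Where between reactant and product does this structure lie? Here on average the three forming and breaking bonds stand at 26% of their change in bond order at the transition state, and the transition state is early.

Which partner gives electrons on the way there? Partner B has given up 0.20 e of charge at the transition state, and partner A has taken up 0.20 e of charge at the transition state. Among the frontier orbitals, the gap from the HOMO of partner B to the LUMO of partner A at B3LYP-D3(BJ)/def2-SVP, 5.8 eV, is smaller than the gap from the HOMO of partner A to the LUMO of partner B at B3LYP-D3(BJ)/def2-SVP, 8.3 eV.

How high is the barrier? What follows is electronic energy at ωB97M-V/def2-TZVP on geometries from B3LYP-D3(BJ)/def2-SVP in the gas phase, with each barrier counted from the complex of the two partners, wherever nothing else is named. The calculation gives an 8.4 kcal/mol barrier at ωB97M-V/def2-TZVP//B3LYP-D3(BJ)/def2-SVP in the gas phase, in electronic energy, above the complex of the two partners.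

Where does the step end? The path closes with a reaction energy of -20.3 kcal/mol at ωB97M-V/def2-TZVP//B3LYP-D3(BJ)/def2-SVP in the gas phase, in electronic energy, between the minima at the two ends of the path.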